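`Clc1ccc([C:5]#[N+:4][S-:9])cc1.NC(=O)[CH:7]=[CH2:3]`

Both reactions use the same partner, `NC(=O)[CH:7]=[CH2:3]`, with C3 as its methylene end and C7 as the carbon carrying the amide group. The other partner keeps the same three-atom chain of carbon C5, nitrogen N4 and sulfur S9, as in `Clc1ccc([C:5]#[N+:4][S-:9])cc1`. In both reactions C5-C3 forms, S9-C7 forms, C5-N4 drops to a double bond and C3-C7 drops to a single bond. Each product carries a five-membered ring with sulfur and nitrogen side by side, as in `NC(=O)[C@@H]1CC(c2ccc(Cl)cc2)=NS1`.

One thing is changed: the group on C5. One member has 4-chlorophenyl there, `[S-:9][N+:4]#[C:5]c1ccc(Cl)cc1`, with the ring bonded straight to C5. The other has (methoxycarbonyl)methyl, `COC(=O)C[C:5]#[N+:4][S-:9]`, where a methylene carbon stands between C5 and the ester group. C5 is an atom that gains a bond in this step, and the changed group is attached directly to it.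

Does the barrier move when that group is swapped? Does C5-C3, the bond at the changed carbon, look any different at the saddle point from one member to the other? And does the change reach S9, at the other end of the chain?

For the energies, what follows is electronic energy at ωB97M-V/def2-TZVP on geometries from B3LYP-D3(BJ)/def2-SVP in the gas phase wherever nothing else is named, with each barrier counted from the separated molecules. Between the two groups on C5, from the 4-chlorophenyl member to the (methoxycarbonyl)methyl member the barrier in electronic energy above the separated molecules at ωB97M-V/def2-TZVP//B3LYP-D3(BJ)/def2-SVP in the gas phase goes down by 1.6 kcal/mol, from 5.7 kcal/mol to 4.1 kcal/mol.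

Now for the two transition states, side by side. By bond order is meant the Wiberg bond order in the IAO basis, by charge the IAO charge, at B3LYP-D3(BJ)/def2-SVP. How far along is each step when it reaches the saddle point? In the calculation, the transition state is early in both members. For C5-C3, S9-C7 and the carbons they join, the two members are about the same in the mean share of their change in bond order that the two forming bonds have made, the charge on C5, the charge on C3, the charge on C7 and the synchronicity, all at the transition state.

What charge sits on S9, the atom that closes the ring onto C7? The computed structures show S9 with a charge of 0.04 e at the transition state of the 4-chlorophenyl member, beside S9 with a charge of 0.02 e at the transition state of the (methoxycarbonyl)methyl member.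

Where does each step end once the ring is closed? Counting from the two separate partners to the product, the reaction energy in electronic energy between the separate, relaxed molecules of the two sides at ωB97M-V/def2-TZVP//B3LYP-D3(BJ)/def2-SVP in the gas phase for the 4-chlorophenyl member, -54.1 kcal/mol, is higher than that for the (methoxycarbonyl)methyl member, -55.2 kcal/mol.

And how far does the effect hang on the way the energy is worked out? For the same pair of reactions, the barrier in electronic energy above the separated molecules at B3LYP-D3(BJ)/def2-SVP in the gas phase for the (methoxycarbonyl)methyl member, -2.5 kcal/mol, is lower than that for the 4-chlorophenyl member, 1.1 kcal/mol.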